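`CO[C:1](=[O:5])[CH-:4][N+:9]#[C:6]c1ccc(F)cc1>>CO[c:1]1[o:5][c:6](-c2ccc(F)cc2)[n:9][cH:4]1`

`CO[C:1](=[O:5])[CH-:4][N+:9]#[C:6]C(F)F>>CO[c:1]1[o:5][c:6](C(F)F)[n:9][cH:4]1`

The two reactions shown share their class: either one, taken from left to right as drawn, is a ring closure of a C-acyl nitrile ylide to an oxazole.

One group separates the two reactions: the substituent on C6, which is 4-fluorophenyl in the 4-fluorophenyl member and difluoromethyl in the difluoromethyl member. The left-hand side of each reaction is an open-chain ylide. Its chain runs from that substituent through C6, N9 and C4 to C1, the carbon of the methyl ester group, with a triple bond between C6 and N9, a negative formal charge on C4 and a positive one on N9. The right-hand side of each reaction is a neutral oxazole, a five-membered ring of C1, O5, C6, N9 and C4. The new bond is the same in both members: C6-O5 forms and closes the ring. No pair of bonded atoms on the left is parted on the right. C1-O5, the carbonyl bond of the ester group, drops to a single bond. C4-C1 rises to a double bond. C6-N9, a triple bond on the left, becomes a ring bond on the right. Both formal charges are gone from the right-hand side. The changed group stands on C6 on both sides, directly on an atom whose bonds change.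

Lower means further towards the negative; at 1.0 kcal/mol or less apart, two reaction energies are too close to call; both reaction energies are defined alike: the difference between the reactant and the product, each at its lowest located minimum, with the left-hand side subtracted; the four numbers rest on the structures optimised at B3LYP-D3(BJ)/def2-SVP, on which the harmonic frequencies are computed at the same level; the level B3LYP-D3(BJ)/def2-SVP and the gas phase are common to the four reaction energies; the conditions behind a free energy are an ideal gas at 1 atm for each molecule, and 298.15 K.

In electronic energy, -24.0 kcal/mol is computed as the reaction energy of the 4-fluorophenyl member, -24.2 kcal/mol as that of the difluoromethyl member: a difference of 0.2 kcal/mol, too close to call.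

In free energy the reaction energy of the 4-fluorophenyl member is -19.2 kcal/mol and that of the difluoromethyl member -20.4 kcal/mol: a difference of 1.2 kcal/mol, and the difluoromethyl member lies lower.

The difference, the difluoromethyl member's reaction energy less the 4-fluorophenyl member's, is itself a reaction energy: that of a formal exchange, the difluoromethyl member's reaction run forwards and the 4-fluorophenyl member's run backwards.

On going from electronic energy to free energy the reaction energy of the 4-fluorophenyl member shifts by +4.8 kcal/mol, the one of the difluoromethyl member by +3.8 kcal/mol; the difference reads -0.2 kcal/mol in electronic energy and -1.2 kcal/mol in free energy and so changes by 1.0 kcal/mol.

In this class, where 40 pairs of 41 reactions are counted, by size, reaction energies shift by 4.3 kcal/mol in the median and differences change by 0.7 kcal/mol; eight in ten differences change by no more than 1.2 kcal/mol; a lower member is named in electronic energy in 29 pairs; in free energy that member stays lower in 23, gives way in none, and the call is too close in 6; the pairs counted for the class include this pair.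

If a further pair from the class is to be judged, take the difference in free energy to be its value in electronic energy: within 1.2 kcal/mol of that value eight times out of ten; of the 29 ranked pairs the ranking survives in 23; single reaction energies are shifted at least twice as much, 4.3 kcal/mol against 0.7 kcal/mol in the median; whether the harmonic treatment is right in itself, these counts do not say.

This pair: a change of 1.0 kcal/mol in the difference, within the 1.2 kcal/mol that covers eight pairs in ten; and a ranking is possible in free energy (the difluoromethyl member lower) but not in electronic energy.

How often such an estimate holds was counted on some computed cases of the class; for further cases it may hold less often.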